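`Clc1ccccc1[C:9]1=[CH:7][CH2:1][N:2]=[N:5][CH2:8]1`

Look at what sits around the two nitrogen-bearing carbons, C1 and C8, both methylene groups. C8 is bonded to C9, which carries a benzene ring with chlorine on the ortho position. C1 is bonded to C7, which carries one hydrogen. The reaction as drawn is `Clc1ccccc1[C:9]1=[CH:7][CH2:1][N:2]=[N:5][CH2:8]1>>Clc1ccccc1[C:9]([CH:7]=[CH2:1])=[CH2:8].[N:2]#[N:5]`. The step drawn here, read from left to right, is a retro-Diels-Alder loss of dinitrogen from a 3,6-dihydropyridazine to a diene. The starting material is one molecule, with a six-membered ring that holds two neighbouring nitrogens. In that ring C7-C9 is drawn as a double bond and so is N2-N5, and each nitrogen has one ring carbon as partner: N2 on C1, N5 on C8. The product side holds two molecules. One is the open-chain diene `Clc1ccccc1[C:9]([CH:7]=[CH2:1])=[CH2:8]`, with C1 and C8 as its methylene ends and C7 and C9 in the middle. The other is dinitrogen, `[N:2]#[N:5]`, with a triple bond between N2 and N5 and nothing else attached. C1-N2 breaks and C8-N5 breaks, and no new bond joins two atoms that were apart on the starting side. C1-C7 rises to a double bond, C9-C8 rises to a double bond, and C7-C9 drops to a single bond. All energies are electronic energies in the gas phase; by reaction energy is meant the difference between the separate, relaxed molecules of the two sides; only the level of the energy changes: the geometries are those of B3LYP-D3(BJ)/def2-SVP. At B3LYP/def2-SVP this step's reaction energy is -32.7 kcal/mol; at B3LYP-D3(BJ)/def2-SVP it is -29.5 kcal/mol: the reaction energy shifts by +3.2 kcal/mol. Over 345 counted steps of this class, the median shift is +3.9 kcal/mol, with eight of ten between +3.3 kcal/mol and +5.6 kcal/mol; this step, one of those counted, lies under that span. For a further step of this class, the class's rule gives its reaction energy at B3LYP-D3(BJ)/def2-SVP as the one at B3LYP/def2-SVP plus 3.9 kcal/mol, usually to within 1.7 kcal/mol (how far the span above reaches from its median); that margin is on the change of level alone. For this step the rule yields -32.7 kcal/mol plus 3.9 kcal/mol, that is -28.8 kcal/mol; the calculation at B3LYP-D3(BJ)/def2-SVP has -29.5 kcal/mol; 0.7 kcal/mol apart, inside the margin; a step beyond the span's end nearer the median can still lie inside the margin, which is the span's longer side.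

How often such an estimate holds was counted on some computed cases of the class; for further cases it may hold less often.

For steps of this kind the more reliable ωB97M-V/def2-TZVP puts the reaction energy about 5 kcal/mol lower than B3LYP-D3(BJ)/def2-SVP does, which would make it about -34 kcal/mol for this step.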